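`CCC[CH2:4][OH:1].C[C@@H](Br)[CH:6]=[O:9]`

Two bonds have to form, H4-C6 and H1-O9, and two have to break, H4-C4 and O1-H1, in the reaction `CCC[CH2:4][OH:1].C[C@@H](Br)[CH:6]=[O:9]>>CCC[CH:4]=[O:1].C[C@@H](Br)[CH2:6][OH:9]`. As drawn, from left to right, this step is an uncatalysed transfer of two hydrogens from an alcohol to a carbonyl group.

Take the drawing atom by atom. In the alcohol `CCC[CH2:4][OH:1]`, C4 carries H4 and O1, and O1 carries H1. A propyl chain hangs on C4 and is drawn alike on both sides. In the carbonyl compound `C[C@@H](Br)[CH:6]=[O:9]`, C6 is double-bonded to O9, and the carbon next to C6 bears a bromine, which stays on that carbon. Both hydrogens leave the alcohol: H4 moves to C6 and H1 moves to O9. As drawn, C4-O1 rises to a double bond, giving `CCCC=O`, and C6-O9 drops to a single bond, giving `C[C@@H](Br)CO`.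

Following these atoms along the path takes two conventions. Unless something else is named, an energy here is an electronic energy at B3LYP-D3(BJ)/def2-SVP in the gas phase and a barrier is counted from the complex of the two partners. In the same way, by bond order is meant the Wiberg bond order in the IAO basis.

Now for H4 and H1 on the climb. For these two hydrogens and their four bonds, at 26% of the stretch of the path in which the bonds change, the electronic energy at B3LYP-D3(BJ)/def2-SVP in the gas phase is 13.8 kcal/mol above the complex of the two partners, with H4-C6 at 1.70 Å (bond order 0.12), H1-O9 at 1.54 Å (0.14), H4-C4 at 1.12 Å (0.82), O1-H1 at 0.98 Å (0.73).

How high is the barrier? The calculation gives a 25.1 kcal/mol barrier in electronic energy above the complex of the two partners at B3LYP-D3(BJ)/def2-SVP in the gas phase. Beside it stands a 30.5 kcal/mol barrier in electronic energy above the complex of the two partners at ωB97M-V/def2-TZVP//B3LYP-D3(BJ)/def2-SVP in the gas phase.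

Where on the way does the transition state lie? 49% of the stretch of the path in which the bonds change lies before the transition state. And how far have the bonds changed at that saddle point? At the transition state the four forming and breaking bonds stand, on average, at 48% of their change in bond order; under 40% counts as early and over 60% as late, so it is central; the per cent of the stretch measures something else, the place on the way.

The two bonds that break start from different atoms, C4 and O1. Do H4-C4 and O1-H1 change one after the other, or in the same stretch? Along the path H4-C4 and O1-H1 change together. Along the path the bonds change in one stage. Where on the path does each of these two bonds reach the midpoint of its change? H4-C4 reaches half of its change at 48% of the stretch of the path in which the bonds change, and O1-H1 reaches half of its change at 51% of that stretch.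

Each hydrogen has one bond to lose and one to gain. Which stands further along at the transition state, H1-O9 or O1-H1? At the transition state, H1-O9 and O1-H1 are about equally far along. And which of the two bonds at H4? H4-C4 and H4-C6 are about equally far along at the transition state.

Where do H4 and H1 stand beyond the transition state? At 95% of the stretch of the path in which the bonds change, the electronic energy at B3LYP-D3(BJ)/def2-SVP in the gas phase is 4.4 kcal/mol above the complex of the two partners, with H4-C6 at 1.10 Å (bond order 0.89), H1-O9 at 0.98 Å (0.76), H4-C4 at 1.94 Å (0.05), O1-H1 at 1.65 Å (0.11).

The point at 95% of that stretch is not the path's end: its energy stands 9.3 kcal/mol above the minimum at the product end of the path. The step has a reaction energy of -4.9 kcal/mol in electronic energy between the minima at the two ends of the path at B3LYP-D3(BJ)/def2-SVP in the gas phase.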